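Notes to self on this rearrangement, starting from the drawing. The reactant is `O=C/[O+:3]=[C-:2]\[CH2:1][CH:5]=O`. C2 carries the formal negative charge and is drawn with a double bond to O3, which carries the formal positive charge. O3 also bears a formyl group that stays untouched throughout. On the other side of C2 sits the methylene C1, and C1 holds the aldehyde carbon C5. The product is `O=C[O:3][C:2]([CH:5]=O)=[CH2:1]`.

Comparing the two drawings, the aldehyde group moves over by one carbon. C2-C5 forms and C5-C1 breaks. C2-O3 drops to a single bond. C2-C1 rises to a double bond. Both formal charges are gone in the product, which is drawn as a neutral formate ester of an enol with a terminal methylene group. At the saddle point C1, C2 and C5 make up a three-membered ring, and C2-O3 lies outside that ring.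

Convention for the energies below: barriers are counted from the minimum at the reactant end of the path; unless something else is named they are given in electronic energy, in the gas phase, at B3LYP-D3(BJ)/def2-SVP.

How high is the climb for moving the formyl group across, and where does the product end lie? For the geometry's own level I have an 11.6 kcal/mol barrier in electronic energy above the minimum at the reactant end of the path at B3LYP-D3(BJ)/def2-SVP in the gas phase. The matching number for the whole step is a -66.0 kcal/mol reaction energy in electronic energy between the minima at the two ends of the path at B3LYP-D3(BJ)/def2-SVP in the gas phase.

Nothing gets reoptimised from here on in these notes. What comes out for this same step when the energies are redone elsewhere?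

The next level in my notes yields a 12.2 kcal/mol barrier in electronic energy above the minimum at the reactant end of the path at M06-2X/def2-TZVP//B3LYP-D3(BJ)/def2-SVP in the gas phase. As for the shift, set against B3LYP-D3(BJ)/def2-SVP, M06-2X/def2-TZVP//B3LYP-D3(BJ)/def2-SVP moves the barrier, counted from the minimum at the reactant end of the path, by 0.7 kcal/mol, which counts as about the same, both in electronic energy in the gas phase. Its value for the step is a -63.8 kcal/mol reaction energy in electronic energy between the minima at the two ends of the path at M06-2X/def2-TZVP//B3LYP-D3(BJ)/def2-SVP in the gas phase.

Then the third level, with a 13.7 kcal/mol barrier in electronic energy above the minimum at the reactant end of the path at ωB97M-V/def2-TZVP//B3LYP-D3(BJ)/def2-SVP in the gas phase. For the step it comes with a -61.8 kcal/mol reaction energy in electronic energy between the minima at the two ends of the path at ωB97M-V/def2-TZVP//B3LYP-D3(BJ)/def2-SVP in the gas phase. On the shift here, set against B3LYP-D3(BJ)/def2-SVP, ωB97M-V/def2-TZVP//B3LYP-D3(BJ)/def2-SVP raises the barrier, counted from the minimum at the reactant end of the path, by 2.1 kcal/mol, both in electronic energy in the gas phase.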